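Which groups sit on the reacting atoms in `O=[C:7]=[CH:8]Cl.C1C[CH:2]=[CH:9]1>>O=[C:7]1[C@@H:8](Cl)[C@@H:2]2CC[C@H:9]12`? On the ketene side, C8 bears a chlorine and a hydrogen, and C7 bears the oxygen through a double bond. On the side of the alkene, cyclobutene, C2 and C9 each bear a hydrogen and a ring methylene group.

As drawn, from left to right, this step is a [2+2] cycloaddition of a ketene with an alkene to a cyclobutanone.

Which bonds are new on the product side, and which are gone? C8-C2 forms, and C7-C9 forms. C8-C7 drops to a single bond, and C9-C2 drops to a single bond. No bond is gone outright.

What does the product look like? It is a bicyclic ketone with two four-membered rings, and both rings contain C2 and C9. The ketone carbon C7 and the chlorine-bearing C8 are neighbours in one of these rings. The drawing gives a defined configuration at C8, C2 and C9.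

The geometries come from B3LYP-D3(BJ)/def2-SVP and stay the same at both levels; by reaction energy is meant the difference between the separate, relaxed molecules of the two sides; the energies are electronic, in the gas phase.

The reaction energy of this step is -31.6 kcal/mol at B3LYP/def2-SVP, -37.6 kcal/mol at B3LYP-D3(BJ)/def2-SVP; the shift is -6.0 kcal/mol.

Over 85 counted steps of this class, the median shift is -6.2 kcal/mol, with eight of ten between -7.5 kcal/mol and -5.0 kcal/mol; among those counted, this step lies inside that span.

For a further step in this class, the class's rule gives its reaction energy at B3LYP-D3(BJ)/def2-SVP as the one at B3LYP/def2-SVP less 6.2 kcal/mol, with a margin of 1.3 kcal/mol (how far the span above reaches from its median); such a margin covers the move from one level to the other and says nothing of the error left at the second.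

Worked on this step, -31.6 kcal/mol less 6.2 kcal/mol makes -37.8 kcal/mol; at B3LYP-D3(BJ)/def2-SVP the calculation gives -37.6 kcal/mol; 0.2 kcal/mol apart, inside the margin.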